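The forecaster's first thought on seeing `c1ccc([C:8]#[N+:5][S-:6])cc1.C[C:7]#[C:3]Br>>C[c:7]1[c:8](-c2ccccc2)[n:5][s:6][c:3]1Br` was that an unstable molecule should be turning into a very stable ring. As drawn, from left to right, this step is a 1,3-dipolar cycloaddition of a nitrile sulfide to an alkyne. Partner A is `[S-:6][N+:5]#[C:8]c1ccccc1`, which bears N5, S6 and C8, and partner B is `C[C:7]#[C:3]Br`, which bears C3 and C7.

Before you reason any further, read the drawing with me. In partner A, S6 carries the formal negative charge and N5 the formal positive charge. N5 is joined to C8 by a triple bond, and C8 bears a phenyl group. In partner B, C7 bears a methyl group, C3 bears a bromine atom, and a triple bond joins the two carbons. What has to happen? S6 and C8 are the two ends of partner A, and each must find one carbon of partner B. C8-C7 forms and S6-C3 forms. The product holds a five-membered ring, with the phenyl group, the methyl group and the bromine atom on its carbons.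

What did the forecaster make of all this? It reasoned that the step should be strongly exergonic. The forecaster argued that such a step should push the transition state toward the reactant side, with long forming bonds. It concluded that the transition state should be early. Next came the barrier. The forecaster thought that a nitrile sulfide should have a small frontier gap compared with its oxygen analogue, and that this should keep the barrier down. It expected the phenyl group on C8 to stabilise partner A slightly and to add to the barrier. It inferred a figure for the climb from these two thoughts. Then the two forming bonds. The forecaster reasoned that two small carbon centres should reach a typical forming distance at C8-C7. It reasoned that the large, diffuse sulfur should hold S6-C3 further out.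

Now open the calculation and take the questions one at a time. How far apart are the carbons at the saddle point? The optimised structure has C8-C7 at 2.42 Å at the transition state. The forecast of 2.25 Å for C8-C7 was 0.17 Å too short. And on the sulfur side of the ring? There you find S6-C3 at 2.63 Å. The forecast of 2.55 Å for S6-C3 was 0.08 Å too short, which counts as a hit. For scale, the path closes with C8-C7 at 1.45 Å at the product end of the path and S6-C3 at 1.73 Å.

Distances alone tell you only part of the story, so ask how far the bonding has come. By bond order is meant the Wiberg bond order in the IAO basis, by charge the IAO charge, at B3LYP-D3(BJ)/def2-SVP. The saddle point carries C8-C7 with a bond order of 0.19 at the transition state and S6-C3 with a bond order of 0.24. The two old multiple bonds appear there as C8-N5 with a bond order of 2.19 and C7-C3 with a bond order of 2.53. Put as progress, C8-C7 stands at 16% of its change in bond order, and S6-C3 stands at 21% of its change in bond order. On average the two forming bonds stand at 18% of their change in bond order. At the transition state, S6-C3 and C8-C7 are about equally far along, and the calculation assigns a synchronicity of 0.87 at the transition state. The path runs in one stage. Regarding the position of the saddle point on the path, the blind forecast that the transition state would be early holds: this is an early transition state.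

What about the electrons? Partner A has given up 0.10 e of charge at the transition state, and partner B has taken up 0.10 e of charge at the transition state. Look at the frontier orbitals next. Partner A has the HOMO of partner A at -5.7 eV at B3LYP-D3(BJ)/def2-SVP and the LUMO of partner A at -1.9 eV at B3LYP-D3(BJ)/def2-SVP, and partner B has the HOMO of partner B at -6.9 eV at B3LYP-D3(BJ)/def2-SVP and the LUMO of partner B at 0.3 eV at B3LYP-D3(BJ)/def2-SVP. The gap from the HOMO of partner B to the LUMO of partner A at B3LYP-D3(BJ)/def2-SVP, 5.0 eV, is smaller than the gap from the HOMO of partner A to the LUMO of partner B at B3LYP-D3(BJ)/def2-SVP, 6.0 eV.

That leaves the energies, and you need their convention first. The level is PBE0-D3(BJ)/def2-TZVP//B3LYP-D3(BJ)/def2-SVP in the gas phase, the energies are given in free energy (harmonic, 1 atm) and a barrier is counted from the complex of the two partners, unless something else is named. What does it cost to bend the two molecules into their saddle-point shapes? The electronic distortion energy of partner A at B3LYP-D3(BJ)/def2-SVP in the gas phase, 12.6 kcal/mol, and that of partner B, 12.9 kcal/mol, are about the same. Against that cost stands an electronic interaction energy of -14.5 kcal/mol between the two distorted partners at the transition state at B3LYP-D3(BJ)/def2-SVP in the gas phase. Over the whole step, the calculation arrives at a reaction energy of -75.7 kcal/mol in free energy (harmonic, 1 atm) between the minima at the two ends of the path at PBE0-D3(BJ)/def2-TZVP//B3LYP-D3(BJ)/def2-SVP in the gas phase. And how high is the pass? Counted one way, the step has a barrier that comes to 11.1 kcal/mol in electronic energy above the separated molecules at B3LYP-D3(BJ)/def2-SVP in the gas phase. Counted the way that concerns us here, it has a barrier that comes to 20.4 kcal/mol in free energy (harmonic, 1 atm) above the complex of the two partners at PBE0-D3(BJ)/def2-TZVP//B3LYP-D3(BJ)/def2-SVP in the gas phase. The blind forecast of 18.0 kcal/mol for the barrier in free energy (harmonic, 1 atm) above the complex of the two partners at PBE0-D3(BJ)/def2-TZVP//B3LYP-D3(BJ)/def2-SVP in the gas phase was 2.4 kcal/mol too low.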